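`CC(C)O[CH2:4][CH2:8][O:9][CH:5]=[O:3]`

Notes on this step, from the drawing first. C4 carries H4 and the isopropoxy oxygen. C8 is the methylene next to it, and it is joined to O9. O9 is the alcohol-side oxygen of a formate ester, with C5 as the formyl carbon and O3 as its carbonyl oxygen.

The step as drawn: `CC(C)O[CH2:4][CH2:8][O:9][CH:5]=[O:3]>>CC(C)O[CH:4]=[CH2:8].[O:9]=[CH:5][OH:3]`.

As drawn, from left to right, this step is an ester pyrolysis (syn elimination of an acid from a carboxylic or carbonic ester).

Reading the drawing, H4-O3 forms, H4-C4 and C8-O9 break, C4-C8 rises to a double bond, O9-C5 rises to a double bond, and C5-O3 drops to a single bond. The reacting atoms form a ring of six atoms at the transition state.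

The forecaster reasoned that the carbon-hydrogen bond at C4 and the carbon-oxygen bond at C8 both had to be substantially broken at the transition state. The new oxygen-hydrogen bond and the incipient double bond were expected to pay back only part of that. The forecaster thought the isopropoxy lone pairs should weaken the carbon-hydrogen bond at C4 somewhat. Inductive withdrawal by the same oxygen was expected to keep that gain small.

For the overall energy, the forecaster argued that a carbon-hydrogen bond and a carbon-oxygen single bond were traded for an oxygen-hydrogen bond and a carbon-carbon pi bond. It reasoned that this trade was uphill, since the pi bond was weaker than the single bonds lost. Conjugation of the ether oxygen into the new double bond should give back a little, and formic acid should be a well-stabilized fragment.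

Conventions for these notes: energies are given in electronic energy at ωB97M-V/def2-TZVP//B3LYP-D3(BJ)/def2-SVP in the gas phase, unless something else is named, and a barrier is counted from the reactant at its lowest located minimum.

For this saddle point the calculation gives a barrier of 55.1 kcal/mol in electronic energy above the reactant at its lowest located minimum at ωB97M-V/def2-TZVP//B3LYP-D3(BJ)/def2-SVP in the gas phase.

The blind forecast of 46.0 kcal/mol for the barrier in electronic energy above the reactant at its lowest located minimum at ωB97M-V/def2-TZVP//B3LYP-D3(BJ)/def2-SVP in the gas phase was 9.1 kcal/mol too low.

Zero-point energy comes next, and with it the saddle point stands at a barrier of 50.0 kcal/mol in electronic energy with zero-point energy above the reactant at its lowest located minimum at ωB97M-V/def2-TZVP//B3LYP-D3(BJ)/def2-SVP in the gas phase. Enthalpy brings a barrier of 50.1 kcal/mol in enthalpy above the reactant at its lowest located minimum at ωB97M-V/def2-TZVP//B3LYP-D3(BJ)/def2-SVP in the gas phase. The harmonic treatment yields a barrier of 49.9 kcal/mol in free energy (harmonic, 1 atm) above the reactant at its lowest located minimum at ωB97M-V/def2-TZVP//B3LYP-D3(BJ)/def2-SVP in the gas phase. Handling the low modes after Grimme yields a barrier of 50.0 kcal/mol in free energy (low modes after Grimme, 1 atm) above the reactant at its lowest located minimum at ωB97M-V/def2-TZVP//B3LYP-D3(BJ)/def2-SVP in the gas phase.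

The standard state fixes the reference that a free energy is quoted for, and for a dissolved species that reference is a set molar concentration, where a gas would have a set pressure.

On the molar reference, the harmonic treatment has a barrier of 49.9 kcal/mol in free energy (harmonic, 1 M) above the reactant at its lowest located minimum at ωB97M-V/def2-TZVP//B3LYP-D3(BJ)/def2-SVP in the gas phase. The Grimme treatment has a barrier of 50.0 kcal/mol in free energy (low modes after Grimme, 1 M) above the reactant at its lowest located minimum at ωB97M-V/def2-TZVP//B3LYP-D3(BJ)/def2-SVP in the gas phase.

Now where the step leads. The path ends with a reaction energy in electronic energy between the minima at the two ends of the path at ωB97M-V/def2-TZVP//B3LYP-D3(BJ)/def2-SVP in the gas phase that comes to 7.2 kcal/mol. The geometry method gives a reaction energy in electronic energy between the minima at the two ends of the path at B3LYP-D3(BJ)/def2-SVP in the gas phase that comes to 6.4 kcal/mol. The separated products show a reaction energy in electronic energy between the separate, relaxed molecules of the two sides at ωB97M-V/def2-TZVP//B3LYP-D3(BJ)/def2-SVP in the gas phase that comes to 12.6 kcal/mol.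

The blind forecast of 13.0 kcal/mol for the reaction energy in electronic energy between the separate, relaxed molecules of the two sides at ωB97M-V/def2-TZVP//B3LYP-D3(BJ)/def2-SVP in the gas phase was 0.4 kcal/mol too high, which counts as a hit.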